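Study notes, one change in a furan cycloaddition. Start with the drawing: `CO[c:3]1o[cH:4][cH:8][cH:5]1.COCC[CH:2]=[O:6]>>COCC[C@H:2]1[C@@:3]2(OC)O[C@H:4]([CH:8]=[CH:5]2)[O:6]1`. The methoxy group sits on C3, the furan carbon that bonds to the aldehyde carbon C2, and C4 is the ring's other carbon next to the ring oxygen. C4 carries only hydrogen. C2 carries a methylene, and that methylene carries the varied group, here methoxymethyl. The other member is `CO[c:3]1o[cH:4][cH:8][cH:5]1.c1cc(C[CH:2]=[O:6])co1>>CO[C@@:3]12O[C@@H:4]([CH:8]=[CH:5]1)[O:6][C@@H:2]2Cc1ccoc1`, where the same methylene carries a 3-furyl ring. So the change sits one atom away from a reacting atom, and the furan partner is identical in both.

C3-C2 and C4-O6 are the two new bonds, and C2-O6 drops to a single bond. Inside the furan, C5-C8 rises to a double bond, while C3-C5 and C8-C4 drop to single bonds. At the transition state the reacting atoms form a ring of six atoms, exo in both members.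

The forecaster reasoned that neither varied group was conjugated with the carbonyl. It expected both to act through the methylene alone. It reasoned that their pull on C2 would be nearly a wash. The forecaster judged the size and polarizability of the furyl ring to be the deciding factor. Any close contact with the methoxyfuran should show up as a lowering of the barrier. A furyl ring should offer more such contact than a flexible ether chain. The methoxymethyl oxygen should get little from that contact. The forecaster expected the 3-furyl member to have the lower of the two barriers, and it guessed a size for the gap between them.

Unless the sentence names something else, read every energy as electronic energy at ωB97M-V/def2-TZVP on geometries from B3LYP-D3(BJ)/def2-SVP in the gas phase and every barrier as measured from the separated molecules. The blind forecast that the 3-furyl member would have the lower barrier holds: the barrier in electronic energy above the separated molecules at ωB97M-V/def2-TZVP//B3LYP-D3(BJ)/def2-SVP in the gas phase for the 3-furyl member, 24.9 kcal/mol, is lower than that for the methoxymethyl member, 27.5 kcal/mol. Between the two members, the barrier in electronic energy above the separated molecules at ωB97M-V/def2-TZVP//B3LYP-D3(BJ)/def2-SVP in the gas phase of the methoxymethyl member lies 2.6 kcal/mol above that of the 3-furyl member. The blind forecast of 1.2 kcal/mol for the gap by which the 3-furyl member would lie below the other, both barriers taken in electronic energy above the separated molecules at ωB97M-V/def2-TZVP//B3LYP-D3(BJ)/def2-SVP in the gas phase, came out 1.4 kcal/mol too small, which counts as a hit.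

Now the transition states. The bond orders are of Wiberg's kind, in the IAO basis, at B3LYP-D3(BJ)/def2-SVP. The varied group hangs near C2, and the two bonds to ask about are C3-C2 and C4-O6. The two members are about the same in the mean share of their change in bond order that the two forming bonds have made and the share of its change in bond order that C3-C2 has made, all at the transition state. Turning to the oxygen end on its own, the share of its change in bond order that C4-O6 has made at the transition state of the methoxymethyl member, 45%, is larger than that at the transition state of the 3-furyl member, 37%. Within the 3-furyl member's pair of bonds, C3-C2 is further along than C4-O6 at the transition state of the 3-furyl member. On how evenly the two bonds change, the synchronicity at the transition state of the methoxymethyl member, 0.87, is larger than that at the transition state of the 3-furyl member, 0.76. As for the place on the path, the transition state is central in both members. At the product end of the step, the reaction energy in electronic energy between the separate, relaxed molecules of the two sides at ωB97M-V/def2-TZVP//B3LYP-D3(BJ)/def2-SVP in the gas phase for the 3-furyl member, -2.3 kcal/mol, and that for the methoxymethyl member, -1.6 kcal/mol, are about the same. One last pair of barriers to keep beside the main ones: the barrier in electronic energy above the separated molecules at B3LYP-D3(BJ)/def2-SVP in the gas phase for the methoxymethyl member, 25.1 kcal/mol, is higher than that for the 3-furyl member, 22.4 kcal/mol.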